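Question: in the step `C[CH:6](C)[C@H:2](N)[CH2:1][O:5]O>>C[CH:6](C)[CH2:1][C@H:2](N)[O:5]O`, which bonds change, and what correction does its barrier carry?

The ring of reacting atoms at the saddle point has four members: C1, C6, C2 and O5. A class here gathers steps in which the same bonds change; in this step a carbon-carbon bond forms, a carbon-oxygen bond forms, a carbon-carbon bond breaks and a carbon-oxygen bond breaks; its fellow members are steps that start from one molecule, from two public data sets, recomputed here. In the steps of one class the same bonds change and the same ones share an atom; the members have at most 10 non-hydrogen atoms.

The reactant `C[CH:6](C)[C@H:2](N)[CH2:1][O:5]O` is a neutral, open-chain alkyl hydroperoxide that also carries an amino group. Its chain starts at the isopropyl carbon C6, which bears two methyl groups and one hydrogen. C6 is bonded to C2, which bears the amino group and one hydrogen. C2 is bonded to the methylene carbon C1, which bears two hydrogens and the hydroperoxy group through O5. O5 is bonded to the second oxygen, and that oxygen bears the hydrogen of the group. Both C6 and C1 are bonded to C2 in the reactant, so the carbon-carbon bond that forms joins two neighbours of C2. At C1, C1-O5 breaks and C6-C1 forms. At C2, C2-C6 breaks and C2-O5 forms. The product `C[CH:6](C)[CH2:1][C@H:2](N)[O:5]O` is an isomer of the reactant: C1 is now a methylene carbon between C6 and C2, and C2 bears the amino group and the hydroperoxy group on one carbon.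

Measured from the minimum at the reactant end of the path, the two barriers share one level, B3LYP-D3(BJ)/def2-SVP in the gas phase, which also gave geometries and harmonic frequencies; in this class one molecule passes through the saddle point. No vibration is ever at rest; what all of them keep at absolute zero is the zero-point energy, and its change enters the barrier. -4.1 kcal/mol: that is the correction of this step, whose barrier is 85.0 kcal/mol in electronic energy and 80.9 kcal/mol with zero-point energy. 92 steps counted for the class: a median correction of -4.3 kcal/mol, four in five between -5.2 kcal/mol and -3.1 kcal/mol; this step's correction lies inside that range. With only the electronic barrier of a further step in hand: take off 4.3 kcal/mol, keep 1.2 kcal/mol as margin; at least four of five counted steps lay inside. Applied here the rule yields 80.7 kcal/mol, the calculation 80.9 kcal/mol; that leaves 0.2 kcal/mol, which is inside the margin.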